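Question: which bonds change in the cation drawn below, and what barrier does the calculation give for the step?

Read from the drawn reaction, `Cl/[CH:7]=[CH:4]/[CH+][C:1](c1ccccc1)=[CH2:5]>>Cl[C@H:7]1[CH2:5][C+:1](c2ccccc2)C=[CH:4]1`, a chlorine atom sits on C7 and a phenyl group on C1, next to C5. The step drawn here, read from left to right, is a 4 pi electrocyclic ring closure of a pentadienyl cation.

The reactant is an open chain of five carbons with one formal positive charge, and no ring other than that of the phenyl group. The chain runs from C7 through C4, an unlabelled carbon and C1 to C5. C7 bears the chlorine and one hydrogen. C5 is a methylene end with two hydrogens and no other group. C4 bears one hydrogen, and C1 bears the phenyl group and no hydrogen. The unlabelled carbon bears one hydrogen and the drawn positive charge, and it stands between the two double bonds, C4-C7 and C5-C1. The C4-C7 double bond is drawn trans, with the chlorine and the unlabelled carbon on opposite sides of it.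

The two ends of the chain are joined: C5-C7 forms. C5-C1 drops to a single bond, and C4-C7 drops to a single bond. No bond breaks, and no atom enters or leaves, so reactant and product are isomers of the same charge.

The product, `Cl[C@@H:7]1[CH:4]=C[C+:1](c2ccccc2)[CH2:5]1`, holds a new five-membered carbon ring. In it C7 is a stereocentre, the formal positive charge is drawn on C1 beside the phenyl group, and the one double bond of the ring joins C4 to the unlabelled carbon.

Counted from the reactant at its lowest located minimum: electronic energies, gas phase, geometries from B3LYP-D3(BJ)/def2-SVP throughout. This step's barrier is 7.7 kcal/mol at B3LYP-D3(BJ)/def2-SVP and 8.0 kcal/mol at B3LYP-D3(BJ)/def2-TZVP: it moves by +0.3 kcal/mol. In its class, 87 steps computed alike, the same change comes to +0.1 kcal/mol in the median and to between -0.8 kcal/mol and +0.4 kcal/mol in eight of ten: this step lies inside that span. Between B3LYP-D3(BJ)/def2-SVP and B3LYP-D3(BJ)/def2-TZVP the class's median move is small, +0.1 kcal/mol: on a next step of this class computed alike it is the allowance that counts: 0.9 kcal/mol around the barrier at B3LYP-D3(BJ)/def2-SVP with the median added, as in eight of ten or more of these steps. For this step too the sum came within the allowance: 7.8 kcal/mol, 0.2 kcal/mol from its barrier at B3LYP-D3(BJ)/def2-TZVP; taken as it is, the barrier at B3LYP-D3(BJ)/def2-SVP misses that at B3LYP-D3(BJ)/def2-TZVP by 0.3 kcal/mol; this step is itself among the 87 steps counted.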